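Bonds first, on this step between a furan methyl ketone and a manganese hydride complex: `C[C:3](c1ccc(C2=CN3CCC2CC3)o1)=[O:6].[MnH:5]<-1<-2(<-[P:1](C(C)C)(CC[NH:8]1CC[P:7]2(C(C)C)C(C)C)C(C)C)(<-[C-]#[O+])<-[C-]#[O+]>>C[C@@H:3](c1ccc(C2=CN3CCC2CC3)o1)[O-:6].[Mn+:5]<-1<-2(<-[P:7](C(C)C)(C(C)C)CC[NH:8]1CC[P:1]2(C(C)C)C(C)C)(<-[C-]#[O+])<-[C-]#[O+]`

As drawn, C3-H5 forms, and Mn5-H5 breaks. The drawing shows a hydride transfer from manganese to a carbonyl carbon, which gives an ion pair. An arrow in the drawing is a bond whose two electrons come from the ligand. A neural network potential named OrbMol v2 yielded the energies and coordinates. Now read the metal. The ligands on Mn5 at the start include two carbon monoxide ligands and an amine pincer with two diisopropylphosphino arms. Mn5 carries H5 as well, and H8 sits on the pincer amine. On the other partner, C3 holds O6, a methyl group and a furan ring, and the furan carries a bicyclic amine at its far end. The two molecules form a single complex at the start. The complex was treated as a singlet throughout.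

The forecaster had the drawing, the kind of step, the method and a note on the starting form, and no number. The forecaster judged H5 hydridic and fairly easy to deliver, with the phosphine arms and the amine pushing density onto Mn5 and the carbon monoxide ligands withdrawing only some of it. It reasoned that C3 was a duller acceptor, as the electron-rich furan ring donates into the carbonyl and its conjugation is lost on reaching the alkoxide. It gave the distant bicyclic amine little weight, allowing only a mild inductive pull through the vinyl link. It expected H8 to hydrogen-bond to O6 as charge built there, and it judged this hold on the pair essential in the gas phase. The forecaster reasoned that the contact pair kept the charge separation small, though the open site left on Mn5 was poorly compensated at first, and it therefore expected a modestly uphill step. From that uphill step it inferred a somewhat late saddle point, and it placed the barrier only a little above the product energy.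

Now for what the calculation found, beginning with the moving hydrogen. C3-H5 is 1.64 Å at the saddle. The forecast of 1.62 Å for C3-H5 at the transition state turned out 0.02 Å too short. Mn5-H5 comes to 1.75 Å in the transition structure. The guess of 1.72 Å for Mn5-H5 in the transition structure proved 0.03 Å too short. The angle Mn5-H5-C3 measures 154° at the saddle. Next come the ketone oxygen and its partner on the amine. O6-C3 is 1.25 Å in the transition structure. O6···H8 reads 1.77 Å in the transition structure, and N8-H8 is 1.03 Å in the transition structure. The pincer comes last. Mn5-N8 stands at 2.14 Å in the transition state, and Mn5-P1 reads 2.29 Å at the saddle point. Mn5-P7 is 2.30 Å at the saddle point. At the end H5 still bridges to Mn5, though no bond is drawn. H8 stays on N8, and at the end it holds O6 in an ion pair, and its own move was not followed. No bond lengths are given for the start and the end, as too few were checked.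

OrbMol v2 imitates ωB97M-V/def2-TZVPD; a small network taught at this level on similar steps corrected its electronic energies. Zero-point energy is missing from the electronic energies, while a hydrogen moves in this step. Counting starts at the starting form, in gas-phase electronic energy. The step needs a climb of 13.1 kcal/mol to the saddle point. The barrier is counted from one arrangement and conformer of the partners, and a lower one is not ruled out. The guess for the barrier, 12.5 kcal/mol, came out 0.6 kcal/mol too low. The step ends 7.0 kcal/mol above its start, which leaves an activation barrier of 6.1 kcal/mol for the way back. The forecast of 6.0 kcal/mol for the end minus the start lay 1.0 kcal/mol too low.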